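`C[N+:6](=[CH2:8])[N-:4]C(=O)C(F)(F)F.Brc1ccc([C:2]#[CH:5])cc1>>C[N:6]1[CH2:8][CH:5]=[C:2](c2ccc(Br)cc2)[N:4]1C(=O)C(F)(F)F`

`COC(=O)[N-:4][N+:6](C)=[CH2:8].Brc1ccc([C:2]#[CH:5])cc1>>COC(=O)[N:4]1[N:6](C)[CH2:8][CH:5]=[C:2]1c1ccc(Br)cc1`

One class holds both reactions shown: taken from left to right as drawn, either one is a 1,3-dipolar cycloaddition of an azomethine imine to an alkyne.

The trifluoromethyl member and the methoxy member differ in a single group, the substituent on the carbonyl carbon of the acyl unit attached to N4: the trifluoromethyl member has a trifluoromethyl group there, the methoxy member a methoxy group. On the left-hand side of each reaction stand two molecules. One is the azomethine imine, in which N6 carries a methyl group and a formal positive charge, is double-bonded to the methylene carbon C8 and is singly bonded to N4, which carries a formal negative charge and the acyl unit. The other, common to both members, is a terminal alkyne: C5 bears a hydrogen atom, and C2 bears a para-bromophenyl ring. On the right-hand side stands one molecule, with a five-membered ring of N4, N6, C8, C5 and C2. Two bonds form, C8-C5 and N4-C2, and these close the ring. C8-N6 drops to a single bond, C5-C2 drops from a triple to a double bond, and the two formal charges are gone. The changed group stands on neither atom of these bonds. On the left-hand side the carbonyl carbon lies between the group and N4, and on the right-hand side the carbonyl carbon lies between the group and N4 as a ring atom bonded to C2.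

A difference of 1.0 kcal/mol or less is too close to call; above that, the lower reaction energy is the more negative or less positive one; what is compared throughout is the electronic reaction energy in the gas phase; right-hand side less left-hand side, taken between the separate, relaxed molecules of the two sides: that is either member's reaction energy; structures are not part of the comparison: reactants and products are those optimised at B3LYP-D3(BJ)/def2-SVP for both levels. The trifluoromethyl member's reaction energy at B3LYP-D3(BJ)/def2-SVP amounts to -59.7 kcal/mol, the methoxy member's to -66.3 kcal/mol: a difference of 6.6 kcal/mol, and the methoxy member lies lower. At B3LYP-D3(BJ)/def2-TZVP the reaction energy of the trifluoromethyl member is -50.4 kcal/mol and that of the methoxy member -57.1 kcal/mol: a difference of 6.7 kcal/mol, and the methoxy member lies lower. Run the methoxy member's reaction forwards and the trifluoromethyl member's backwards, on paper: the energy of that exchange is the methoxy member's reaction energy less the trifluoromethyl member's. The step from B3LYP-D3(BJ)/def2-SVP to B3LYP-D3(BJ)/def2-TZVP changes the reaction energy of the trifluoromethyl member by +9.3 kcal/mol and that of the methoxy member by +9.2 kcal/mol: the difference goes from -6.6 kcal/mol to -6.7 kcal/mol, a change of 0.1 kcal/mol. From 257 reactions of this class 263 pairs were formed and counted: the median sizes are 9.1 kcal/mol for the shift of a reaction energy and 0.4 kcal/mol for the change of a difference; in eight pairs out of ten the change stays at 0.8 kcal/mol or less; 197 pairs can be ranked at B3LYP-D3(BJ)/def2-SVP, and at B3LYP-D3(BJ)/def2-TZVP the ranking is unchanged in 189, reversed in none and lost, as too close, in 8; this pair is one of the pairs counted for the class. On a further pair from this class, no correction is applied: the difference at B3LYP-D3(BJ)/def2-SVP is taken over at B3LYP-D3(BJ)/def2-TZVP, and eight times out of ten that misses by 0.8 kcal/mol or less; the ranking is kept in 189 of 197 ranked pairs; single reaction energies are shifted at least twice as much, 9.1 kcal/mol against 0.4 kcal/mol in the median; agreement between the two settings is counted; the accuracy of either level is a separate matter. Carried over unchanged, this pair's difference would be off by 0.1 kcal/mol, within the 0.8 kcal/mol allowed; and the methoxy member keeps the lower reaction energy from B3LYP-D3(BJ)/def2-SVP to B3LYP-D3(BJ)/def2-TZVP.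

How often such an estimate holds was counted on some computed cases of the class; for further cases it may hold less often.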